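What could the forecaster see, and what was hidden from it? It saw the two drawn molecules, the product, the list of bonds that change and the method to be used. It saw no energy, no length and no bond order. To name the two molecules: partner A is `C/[CH:2]=[CH:4]/[CH:7]=[CH:8]/C#N`, which bears C2, C4, C7 and C8, and partner B is `[CH2:3]=[CH:6]C#N`, which bears C3 and C6. In the drawing, C2 bears a methyl group, C8 and C6 each bear a cyano group, and C3 is a methylene end. C2-C3 forms and C8-C6 forms, so a six-membered carbon ring closes in the product `C[C@@H]1C=C[C@H](C#N)[C@@H](C#N)C1`. The path in question is the exo one.

From this the forecaster reasoned toward a barrier. It reasoned that both molecules are made electron-poor by their cyano groups. Such a pairing would lack the help that a well-matched pair enjoys, so the forecaster expected a barrier above that of the unsubstituted parent case. On the lengths, the forecaster mistakenly argued that the methyl group makes the C2 end the more nucleophilic end of its molecule, when in fact the cyano group on C8 makes C2 the electrophilic end. It therefore expected C2-C3 to be the shorter of the two new bonds at the saddle point. The forecaster thought that the pair C8 and C6 is deactivated by the two cyano groups, and it expected C8-C6 to be the longer contact. The transition state as a whole should be central, in the forecaster's view.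

What has to be known before anything else? Whether the stationary point is a proper saddle point, and what its geometry is. The optimised structure has a single imaginary frequency of 469i cm-1, and the reacting atoms form a ring of six atoms there. How long is the contact at the methyl-bearing end? The calculation finds C2-C3 measuring 2.07 Å at the transition state. On this distance, the forecast of 2.18 Å for C2-C3 is 0.11 Å longer than the calculated value and counts as a hit. What about the contact between the two cyano-bearing carbons? Here the geometry shows C8-C6 measuring 2.43 Å. The forecast of 2.45 Å for C8-C6 is 0.02 Å longer than the calculated value and counts as a hit.

How high is the saddle point? A convention is needed for that question: energies are given in electronic energy at ωB97M-V/def2-TZVP//B3LYP-D3(BJ)/def2-SVP in the gas phase, unless something else is named, and a barrier is counted from the separated molecules. At the level of the geometry itself one obtains a barrier of 14.8 kcal/mol in electronic energy above the separated molecules at B3LYP-D3(BJ)/def2-SVP in the gas phase. What does that climb consist of? Bending the two molecules into shape has its price, and the electronic distortion energy of partner A at B3LYP-D3(BJ)/def2-SVP in the gas phase, 20.7 kcal/mol, is larger than that of partner B, 10.3 kcal/mol. Against this cost stands an electronic interaction energy of -16.3 kcal/mol between the two distorted partners at the transition state at B3LYP-D3(BJ)/def2-SVP in the gas phase. The refined single point yields a barrier of 21.1 kcal/mol in electronic energy above the separated molecules at ωB97M-V/def2-TZVP//B3LYP-D3(BJ)/def2-SVP in the gas phase. As to the height, the blind forecast of 23.5 kcal/mol for the barrier in electronic energy above the separated molecules at ωB97M-V/def2-TZVP//B3LYP-D3(BJ)/def2-SVP in the gas phase lies 2.4 kcal/mol over the calculated value. The ring closure comes with a -41.2 kcal/mol reaction energy in electronic energy between the separate, relaxed molecules of the two sides at ωB97M-V/def2-TZVP//B3LYP-D3(BJ)/def2-SVP in the gas phase.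

How far has the bonding come at the saddle point? That needs a definition too: the charges are IAO charges and the bond orders are of Wiberg's kind, in the IAO basis, at B3LYP-D3(BJ)/def2-SVP. For the bond at the methylene end, C2-C3 has covered 46% of the way to its product bond order at the transition state, and for its counterpart, C8-C6 has covered 28% of the way to its product bond order. Over both, the two forming bonds have made 37% of their change in bond order on average. Regarding the place of the saddle point on the path, the blind forecast that the transition state would be central does not hold: the transition state is early.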